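An allyl group on the nitrogen and a pentafluoroethyl group on an alkene carbon are the groups that sit next to the reacting atoms in `C=CC[N+:5](=[CH2:1])[O-:9].FC(F)(F)C(F)(F)[CH:7]=[CH2:3]>>C=CC[N:5]1[CH2:1][CH2:3][C@H:7](C(F)(F)C(F)(F)F)[O:9]1`. As drawn, from left to right, this step is a 1,3-dipolar cycloaddition of a nitrone to an alkene.

In the nitrone, the nitrogen N5 carries three things: the allyl group, the methylene end C1 joined by a double bond, and the oxygen O9 joined by a single bond. N5 bears a formal positive charge and O9 a formal negative charge. C1 carries two hydrogens, and O9 has no neighbour beyond N5. The allyl group holds a carbon-carbon double bond of its own, and its three carbons are drawn unchanged on both sides of the arrow.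

The alkene has a fluorinated chain at one end of its double bond. Its methylene end C3 carries two hydrogens, while C7 carries one hydrogen and the pentafluoroethyl group, a two-carbon chain with five fluorines.

Two bonds form in this step. C1-C3 joins the methylene end of the nitrone to the methylene end of the alkene, and O9-C7 joins the oxygen to the alkene carbon that bears the fluorinated chain. C1-N5 drops to a single bond, and C3-C7 drops to a single bond. The link between N5 and O9 is drawn as a single line on both sides of the arrow.

The product has a new five-membered ring of N5, C1, C3, C7 and O9, and the formal charges are gone. N5 keeps the allyl group, and C7 now bears O9, its hydrogen and the pentafluoroethyl group, and is drawn as a stereocentre.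

Gas phase, electronic energies, barriers from the separated molecules; the geometries come from B3LYP-D3(BJ)/def2-SVP. At B3LYP-D3(BJ)/def2-SVP this step's barrier is 3.7 kcal/mol, at ωB97M-V/def2-TZVP 9.9 kcal/mol: a move by +6.2 kcal/mol. For that change the class's median is +5.3 kcal/mol over 299 steps computed alike; eight of ten lie between +4.1 kcal/mol and +6.8 kcal/mol; this step lies inside that span. In eight of ten or more of these steps the class's median, added to the barrier at B3LYP-D3(BJ)/def2-SVP, gave the barrier at ωB97M-V/def2-TZVP to within 1.5 kcal/mol: on a next step of the class computed alike allow for that much. For this step the sum is 9.0 kcal/mol and the barrier at ωB97M-V/def2-TZVP 9.9 kcal/mol: 0.9 kcal/mol apart, within the allowance.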